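Which bonds have to be made and broken here, label by label? You can read them off the reaction as drawn: `CC(=O)O[C:2](=[CH2:6])[N-:9][N+:8]#[C:7]c1ccccc1>>CC(=O)O[C:2]1=[N:9][N:8]=[C:7](c2ccccc2)[CH2:6]1`. The step drawn here, read from left to right, is a 1,5-electrocyclisation of an N-vinyl nitrile imine.

Start on the left: what is this molecule? It is an open chain. A methylene end, C6, is doubly bonded to C2, then comes N9 with a formal minus charge, then N8 with a formal plus charge, and N8 is triply bonded to C7. What sits at the reacting atoms? C2 bears an acetoxy group through its oxygen, C7 bears a phenyl group, and C6 bears two hydrogens.

And on the right? You find one molecule with no formal charge on any atom, a five-membered ring with two neighbouring nitrogens in it.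

Which bond is new? C7-C6 is the one bond that forms, and it joins the two ends of the chain into the ring. Which bond is gone? None is lost outright: every pair of atoms joined on the left is still joined on the right, and what differs is the order of the bonds as drawn. C2-C6 drops to a single bond. N9-C2 rises to a double bond. C7-N8 is drawn triple on the left and double on the right. Between the two nitrogens you see a single bond on the left and a single bond on the right.

Energies, geometries and harmonic frequencies alike come from B3LYP-D3(BJ)/def2-SVP, gas phase; for both reaction energies the reactant side's energy is taken off the product side's: a difference between the reactant and the product, each at its lowest located minimum; in this class one molecule becomes another; free energies are for ideal gases at 298.15 K, each species at 1 atm. For this step the calculation gives a reaction energy of -38.4 kcal/mol in electronic energy and of -35.7 kcal/mol in free energy: its correction is +2.7 kcal/mol. By itself the entropy term is +1.9 kcal/mol: no molecule is gained or lost, so little free motion is traded for vibration or back; the rest of the correction, +0.8 kcal/mol, is zero-point energy and thermal enthalpy. Taking every class together, over 14,077 computed steps in which one molecule becomes another, none larger than 26 non-hydrogen atoms, the middle one of the corrections is 0.0 kcal/mol; four in five stay between -1.7 kcal/mol and +2.8 kcal/mol; so a step of no known class is estimated by its electronic reaction energy unchanged, with 2.8 kcal/mol as the margin. In this class by itself 133 steps are counted: a median correction of +3.5 kcal/mol, with four in five from +2.4 kcal/mol to +4.0 kcal/mol; this step lies inside that range. The reaction energy in free energy of a further step of this class is estimated by its electronic reaction energy plus 3.5 kcal/mol, the margin being 1.1 kcal/mol, that range's farthest reach from its median; both margins are on the correction between the two kinds of energy, neither on the level's own error. On this step the coarser rule adds nothing: -38.4 kcal/mol against -35.7 kcal/mol computed, 2.7 kcal/mol apart, inside the coarser rule's margin of 2.8 kcal/mol. The class's rule, worked likewise: -38.4 kcal/mol plus 3.5 kcal/mol gives -34.9 kcal/mol, 0.8 kcal/mol from the computed -35.7 kcal/mol, inside the class's margin of 1.1 kcal/mol; on this step the class's rule is the closer of the two. With the geometries unchanged, a better level, ωB97M-V/def2-TZVP, gives this step an electronic reaction energy of -49.7 kcal/mol.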